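Note to self, keep this step: `CC[C:7]#[N+:9][O-:3].CS[C:2]1=[CH:1]C(=O)C=CC1=O>>CC[C:7]1=[N:9][O:3][C@@H:1]2C(=O)C=CC(=O)[C@:2]12SC`. The forecaster thought the two carbonyl groups on the ring would pull down the alkene orbitals and make C2-C1 a good target for the incoming dipole. As drawn, from left to right, this step is a 1,3-dipolar cycloaddition of a nitrile oxide to an alkene. Partner A is `CC[C:7]#[N+:9][O-:3]`, which bears O3, C7 and N9, and partner B is `CS[C:2]1=[CH:1]C(=O)C=CC1=O`, which bears C1 and C2.

Reading the drawing before going on: C2 carries the methylthio group and is bonded to one carbonyl carbon, C1 carries one hydrogen and is bonded to the other carbonyl carbon, and C7 carries the ethyl group. C7-C2 and O3-C1 form, so a five-membered ring closes onto the six-membered ring of partner B. No bond breaks. C7-N9 drops to a double bond, C2-C1 drops to a single bond, and the formal charges on N9 and O3 vanish. C2 ends with no hydrogen and four bonds to other atoms, and the other carbon-carbon double bond of the ring stays as drawn.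

The forecaster reasoned that the sulfur lone pair would push electron density toward C1 and leave C2 as the more electrophilic carbon. It mistook the carbon end of partner A for the more nucleophilic end, which in a nitrile oxide is the oxygen. The forecaster concluded that C7-C2 should be the shorter contact at the saddle point, and that O3-C1 should trail it. The forecaster expected the sulfur group and the new quaternary centre at C2 to add some resistance to the barrier. It guessed one figure for the barrier and one distance for each forming bond. The forecaster pictured a dipole bent but not yet rehybridized. It pictured a ring only partly formed and an alkene that largely kept its double-bond character, and it judged that the saddle point should be central between complex and product.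

Now the calculation. The path runs in one stage, and its saddle point has a single imaginary frequency of 428i cm-1. The geometry there comes with C7-C2 at 2.12 Å at the transition state. The forecast of 2.15 Å for C7-C2 came out 0.03 Å too long, which counts as a hit. The new carbon-oxygen contact stands with O3-C1 at 2.13 Å. The forecast of 2.40 Å for O3-C1 came out 0.27 Å too long. The closed ring carries C7-C2 at 1.53 Å at the product end of the path and O3-C1 at 1.44 Å. As for the motion in the imaginary mode, of the stretching of the two forming bonds in the imaginary mode, C7-C2 makes up 62%.

Energies next. What follows is electronic energy at PBE0-D3(BJ)/def2-TZVP on geometries from B3LYP-D3(BJ)/def2-SVP in the gas phase, with each barrier counted from the complex of the two partners, wherever nothing else is named. What does it cost to bend each partner into shape? The electronic distortion energy of partner B at B3LYP-D3(BJ)/def2-SVP in the gas phase, 9.3 kcal/mol, is smaller than that of partner A, 24.2 kcal/mol. Set against those costs stands an electronic interaction energy of -26.1 kcal/mol between the two distorted partners at the transition state at B3LYP-D3(BJ)/def2-SVP in the gas phase. The 24.2 kcal/mol of electronic energy to distort partner A, the 9.3 kcal/mol of electronic energy to distort partner B and the electronic interaction energy of -26.1 kcal/mol between them add up to the barrier of 7.4 kcal/mol in electronic energy above the separated molecules at B3LYP-D3(BJ)/def2-SVP in the gas phase. Now the climb itself: the calculation has a barrier of 18.9 kcal/mol at PBE0-D3(BJ)/def2-TZVP//B3LYP-D3(BJ)/def2-SVP in the gas phase, in electronic energy, above the complex of the two partners. The blind forecast of 12.0 kcal/mol for the barrier in electronic energy above the complex of the two partners at PBE0-D3(BJ)/def2-TZVP//B3LYP-D3(BJ)/def2-SVP in the gas phase came out 6.9 kcal/mol too low. Beyond the saddle point lies a reaction energy of -21.9 kcal/mol at PBE0-D3(BJ)/def2-TZVP//B3LYP-D3(BJ)/def2-SVP in the gas phase, in electronic energy, between the minima at the two ends of the path.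

Back to the saddle point for its bonds, and here charges are IAO charges and bond orders are Wiberg bond orders in the IAO basis, at B3LYP-D3(BJ)/def2-SVP. The two new contacts show C7-C2 with a bond order of 0.35 at the transition state and O3-C1 with a bond order of 0.30. Among the bonds already present, the calculation has C7-N9 with a bond order of 2.06, C2-C1 with a bond order of 1.40 and N9-O3 with a bond order of 1.36. Where does the charge go? Partner A has given up 0.06 e of charge at the transition state, and partner B has taken up 0.06 e of charge at the transition state. How far have the new bonds come? C7-C2 has covered 37% of the way to its product bond order at the transition state, and O3-C1 has covered 32% of the way to its product bond order. The two forming bonds have made 35% of their change in bond order on average, and the same structure has a synchronicity of 0.94 at the transition state. The blind forecast that the transition state would be central does not hold: the transition state is early.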